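The trifluoromethyl member: `O=C1C=C(Cl)C(=O)[CH:7]=[CH:4]1.FC(F)(F)[C:9](=[O:6])[O:5][OH:1]>>O=C1C=C(Cl)C(=O)[C@H:7]2[C@@H:4]1[O:1]2.FC(F)(F)[C:9]([OH:6])=[O:5]`. The methyl member: `O=C1C=C(Cl)C(=O)[CH:7]=[CH:4]1.C[C:9](=[O:6])[O:5][OH:1]>>O=C1C=C(Cl)C(=O)[C@H:7]2[C@@H:4]1[O:1]2.C[C:9]([OH:6])=[O:5]`.

Taken from left to right as drawn, the one reaction is an epoxidation of an alkene by a peracid (the Prilezhaev reaction) and so is the other.

Both members have the same ring compound on the left-hand side, `O=C1C=C(Cl)C(=O)[CH:7]=[CH:4]1`: a six-membered ring with two carbonyl groups and two ring double bonds, C4-C7 and one that carries the chlorine. Both members also have the same ring product on the right-hand side, `O=C1C=C(Cl)C(=O)[C@H:7]2[C@@H:4]1[O:1]2`, an epoxide in which C4, C7 and O1 form a three-membered ring fused to the six-membered ring. Beside the ring compound stands a peracid: O1 carries H1 and is bonded to O5, O5 is bonded to C9, and O6 is double-bonded to C9. Beside the epoxide stands a carboxylic acid, in which O6 carries the former H1. In both members the right-hand side has three bonds that the left-hand side lacks: C4-O1, C7-O1 and H1-O6. Two bonds of the left-hand side are gone: O1-H1 and O1-O5. Between the two sides, C4-C7 drops to a single bond, O5-C9 rises to a double bond and C9-O6 drops to a single bond.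

The one group that is changed is a trifluoromethyl group in the trifluoromethyl member and a methyl group in the methyl member. On both sides of each reaction it is bonded to C9, so it stands on an atom whose bonds change, with O5 and O6 as that atom's neighbours. On the left-hand side O1 lies beyond O5, and C4 and C7 stand in the other molecule. On the right-hand side O1, C4 and C7 all stand in the other molecule.

The reaction energies compared are electronic ones, from the single level B3LYP-D3(BJ)/def2-SVP; a difference of 1.0 kcal/mol or less is too close to call; above that, the lower reaction energy is the more negative or less positive one; for both members the reaction energy is taken between the separate, relaxed molecules of the two sides, right-hand side less left-hand side; the structures of reactants and products were optimised once, in the gas phase, and both media use them.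

The reaction energies in the gas phase are -43.8 kcal/mol (the trifluoromethyl member) and -40.3 kcal/mol (the methyl member); the difference comes to 3.5 kcal/mol, and the lower value belongs to the trifluoromethyl member.

In a conductor-like polarizable continuum model of toluene the reaction energy of the trifluoromethyl member is -45.4 kcal/mol and that of the methyl member -41.1 kcal/mol; the two differ by 4.3 kcal/mol, with the trifluoromethyl member the lower.

The methyl member's reaction energy less the trifluoromethyl member's equals the energy of an exchange on paper, in which the methyl member's reaction runs forwards and the trifluoromethyl member's backwards.

On going from the gas phase to the conductor-like model of toluene the reaction energy of the trifluoromethyl member shifts by -1.6 kcal/mol, the one of the methyl member by -0.8 kcal/mol: the difference goes from +3.5 kcal/mol to +4.3 kcal/mol, a change of 0.8 kcal/mol.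

For this class the count runs over 570 pairs, which draw on 412 reactions: by size, reaction energies shift by 1.5 kcal/mol in the median and differences change by 0.2 kcal/mol; eight in ten differences change by no more than 0.5 kcal/mol; a lower member can be named in the gas phase in 314 pairs: in the conductor-like model of toluene the same member is lower in 302, the other in none, and the call is too close in 12; this pair is part of that count.

Given a further pair from this class, carry the difference in the gas phase over unchanged; eight times out of ten the difference in the conductor-like model of toluene lies within 0.5 kcal/mol of that; the lower member stays the lower in 302 of 314 pairs that can be ranked; single reaction energies are shifted at least twice as much, 1.5 kcal/mol against 0.2 kcal/mol in the median; the 0.5 kcal/mol reflects how the differences scatter, not how accurate the continuum model is.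

This pair's own difference changes by 0.8 kcal/mol between the two settings, outside the rule's 0.5 kcal/mol; in the gas phase as in the conductor-like model of toluene, the lower reaction energy belongs to the trifluoromethyl member.

How often such an estimate holds was counted on some computed cases of the class; for further cases it may hold less often.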